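Which bonds change, and between which labelled atoms, in the reaction `[CH2:1]=[S+:5][O-:7].N#C[C:3]#[C:6]C#N>>N#C[C:3]1=[C:6](C#N)[O:7][S:5][CH2:1]1`?

In the left-hand molecule, C1 is a methylene end that carries two hydrogens and is joined by a double bond to S5. S5 carries a formal positive charge and is bonded to C1 and O7 alone. O7 is a terminal oxygen with a formal negative charge, bonded to S5 alone. In the partner, C3 and C6 are the two ends of a carbon-carbon triple bond. Each of them carries one cyano group, and the molecule has no hydrogen.

As drawn, from left to right, this step is a 1,3-dipolar cycloaddition of a sulfine (a thiocarbonyl oxide) to an alkyne.

The reacting atoms are C1, S5 and O7 of the sulfine and C3 and C6 of the alkyne. Two bonds form: C1-C3 joins the methylene carbon to one alkyne carbon, and O7-C6 joins the terminal oxygen to the other alkyne carbon. C1-S5 drops to a single bond, and C3-C6 drops to a double bond. S5-O7 is drawn as a single bond on both sides of the arrow. The carbon-nitrogen triple bonds of the two cyano groups are drawn unchanged, and the two hydrogens remain on C1. As drawn, no atom leaves, and the two molecules give one. At the saddle point the reacting atoms form a ring of five atoms.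

The product has a new five-membered ring of three carbons, one oxygen and one sulfur, and it carries no formal charges. S5 now bears two single bonds, and C6 bears O7 beside its cyano group.

Both barriers count from the separated molecules, at B3LYP-D3(BJ)/def2-SVP, with geometries and harmonic frequencies of that level, as ideal gases at 298.15 K and 1 atm each; in this class two molecules meet at the saddle point. A Gibbs free energy of activation adds to the electronic barrier the changes in zero-point energy, thermal enthalpy and, times minus the temperature, entropy. In electronic energy 10.3 kcal/mol, in free energy 21.5 kcal/mol: this reaction's correction comes to +11.2 kcal/mol. Two molecules become one unit at the saddle point, so free motion turns into vibration: the entropy term alone comes to +10.9 kcal/mol. 615 reactions counted for the class: a median correction of +13.8 kcal/mol, four in five between +12.6 kcal/mol and +15.3 kcal/mol; here it lies under that range. For a further reaction of the class: its electronic barrier plus 13.8 kcal/mol, margin 1.5 kcal/mol: enough in at least four of five counted reactions. This reaction's own sum, 24.1 kcal/mol, misses the computed 21.5 kcal/mol by 2.6 kcal/mol: outside the margin. The def2-SVP basis is too small for the bonds of oxidised sulfur. On the same geometries the more reliable ωB97M-V/def2-TZVP gives this step an electronic barrier of 18.9 kcal/mol.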